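Two bonds have to break in `O=[S:6]1(=O)[CH2:10][CH:1]=[CH:2][C:8](c2cccc(Cl)c2)=[CH:7][CH2:3]1>>O=[S:6]=O.Clc1cccc(/[C:8](=[CH:2]/[CH:1]=[CH2:10])[CH:7]=[CH2:3])c1`, C10-S6 and C3-S6, and nothing new links atoms that were apart in the drawing. As a synthetic chemist I read the left side like this: a seven-membered ring made of S6 and six carbons, with two oxygens on S6. C10 and C3 are the two methylene carbons on either side of the sulfur. Between them runs the chain C1, C2, C8, C7, with ring double bonds at C1-C2 and C8-C7 and a chlorophenyl group on C8. Once S6 leaves with its oxygens, the six carbons are an open chain. C10-C1 rises to a double bond, as do C2-C8 and C7-C3; C1-C2 drops to a single bond, and so does C8-C7. The chlorophenyl group stays where it was, on C8.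

The step drawn here, read from left to right, is a cheletropic loss of sulfur dioxide from a 2,7-dihydrothiepine 1,1-dioxide to a hexa-1,3,5-triene whose middle double bond is cis along the chain.

The saddle point and the minima on both sides were optimised at B3LYP-D3(BJ)/def2-SVP, and every other level here is a single point on those geometries. What does it cost to pull sulfur dioxide out of this ring, and how far does that price differ from level to level?

What follows is electronic energy at B3LYP-D3(BJ)/def2-SVP in the gas phase wherever nothing else is named, with each barrier counted from the reactant at its lowest located minimum.

Start with what a change of level does to the barrier. Going from B3LYP-D3(BJ)/def2-SVP to PBE0-D3(BJ)/def2-TZVP//B3LYP-D3(BJ)/def2-SVP, in electronic energy in the gas phase, raises the barrier, counted from the reactant at its lowest located minimum, by 13.9 kcal/mol. Next in line, going from B3LYP-D3(BJ)/def2-SVP to ωB97X-D/def2-TZVP//B3LYP-D3(BJ)/def2-SVP, in electronic energy in the gas phase, raises the barrier, counted from the reactant at its lowest located minimum, by 16.0 kcal/mol.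

Now the barriers themselves, starting from the geometry's own level and keeping the same order. On the geometries optimised at B3LYP-D3(BJ)/def2-SVP, the saddle point's and those of the minima on both sides, the barrier in electronic energy above the reactant at its lowest located minimum in the gas phase comes to 20.1 kcal/mol at B3LYP-D3(BJ)/def2-SVP, 34.0 kcal/mol at PBE0-D3(BJ)/def2-TZVP and 36.1 kcal/mol at ωB97X-D/def2-TZVP. Each of those figures belongs to its own level, and I quote none of them bare.

That leaves the balance of the whole step, with the ring on one side and sulfur dioxide and the triene on the other. How does that balance read at each level? The step carries a 13.6 kcal/mol reaction energy in electronic energy between the separate, relaxed molecules of the two sides at B3LYP-D3(BJ)/def2-SVP in the gas phase. Going on in the same order, the step carries a 28.8 kcal/mol reaction energy in electronic energy between the separate, relaxed molecules of the two sides at PBE0-D3(BJ)/def2-TZVP//B3LYP-D3(BJ)/def2-SVP in the gas phase. The last entry is a 21.1 kcal/mol reaction energy in electronic energy between the separate, relaxed molecules of the two sides at ωB97X-D/def2-TZVP//B3LYP-D3(BJ)/def2-SVP in the gas phase.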